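`Br/[CH:4]=[CH:5]/[CH:6]=[CH2:9].c1cncc(C[CH:3]=[O:7])c1`

How high is the barrier of this step, when one saddle point can be quoted as several numbers?

Let us begin with the drawing, before any energy. Bromine sits on C4, which is double-bonded to C5; C5 is joined to C6, and C6 is double-bonded to the methylene end C9. In the other molecule, C3 is the aldehyde carbon, double-bonded to O7 and carrying a methylene that leads to a pyridine ring. The two molecules meet in this step: `Br/[CH:4]=[CH:5]/[CH:6]=[CH2:9].c1cncc(C[CH:3]=[O:7])c1>>Br[C@@H:4]1[CH:5]=[CH:6][CH2:9][C@H:3](Cc2cccnc2)[O:7]1`.

As drawn, from left to right, this step is a hetero-Diels-Alder reaction of a diene with a heterodienophile.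

The bonds C9-C3 and C4-O7 form. C3-O7, C5-C4 and C9-C6 drop to single bonds, and C6-C5 rises to a double bond. The product is a ring of six atoms, with bromine on C4 and the pyridylmethyl group on C3.

From these structures the forecaster reasoned that the aldehyde had no activating group. It reasoned that the bromine would leave the diene neither strongly nucleophilic nor strongly electrophilic. The forecaster expected a barrier above that of an all-carbon cycloaddition because the carbonyl pi bond was strong. The reaction should trade three pi bonds for two sigma bonds and a new double bond. The forecaster expected a clearly downhill reaction, though the strong carbonyl pi bond should make the gain smaller than in a carbon-only cycloaddition.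

Before any number, we need one convention: energies are given in electronic energy at ωB97M-V/def2-TZVP//B3LYP-D3(BJ)/def2-SVP in the gas phase and a barrier is counted from the separated molecules, unless something else is named. The calculation gives a 22.0 kcal/mol barrier at ωB97M-V/def2-TZVP//B3LYP-D3(BJ)/def2-SVP in the gas phase, in electronic energy, above the separated molecules. On the height of this climb, the blind forecast of 29.0 kcal/mol for the barrier in electronic energy above the separated molecules at ωB97M-V/def2-TZVP//B3LYP-D3(BJ)/def2-SVP in the gas phase was 7.0 kcal/mol too high.

The same saddle point carries other numbers, one for each kind of energy. Next in line stands a 24.5 kcal/mol barrier at ωB97M-V/def2-TZVP//B3LYP-D3(BJ)/def2-SVP in the gas phase, in electronic energy with zero-point energy, above the separated molecules.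

The enthalpy of activation is the heat content of the saddle point minus that of the separated molecules, with zero-point and thermal motion counted in. For this step we find a 23.4 kcal/mol barrier at ωB97M-V/def2-TZVP//B3LYP-D3(BJ)/def2-SVP in the gas phase, in enthalpy, above the separated molecules.

Free energy comes next, and the saddle point stands at a 38.7 kcal/mol barrier at ωB97M-V/def2-TZVP//B3LYP-D3(BJ)/def2-SVP in the gas phase, in free energy (harmonic, 1 atm), above the separated molecules. A different treatment of the low modes yields a 39.4 kcal/mol barrier at ωB97M-V/def2-TZVP//B3LYP-D3(BJ)/def2-SVP in the gas phase, in free energy (low modes after Grimme, 1 atm), above the separated molecules. The change of standard state then leads to a 36.8 kcal/mol barrier at ωB97M-V/def2-TZVP//B3LYP-D3(BJ)/def2-SVP in the gas phase, in free energy (harmonic, 1 M), above the separated molecules. With both changes in place, the step has a 37.5 kcal/mol barrier at ωB97M-V/def2-TZVP//B3LYP-D3(BJ)/def2-SVP in the gas phase, in free energy (low modes after Grimme, 1 M), above the separated molecules.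

Now to where the step leads. The path shows a reaction energy of -23.3 kcal/mol at ωB97M-V/def2-TZVP//B3LYP-D3(BJ)/def2-SVP in the gas phase, in electronic energy, between the minima at the two ends of the path. A second method yields a reaction energy of -23.3 kcal/mol at B3LYP-D3(BJ)/def2-SVP in the gas phase, in electronic energy, between the minima at the two ends of the path. The step has a reaction energy of -31.7 kcal/mol at ωB97M-V/def2-TZVP//B3LYP-D3(BJ)/def2-SVP in the gas phase, in electronic energy, between the separate, relaxed molecules of the two sides. The blind forecast of -21.0 kcal/mol for the reaction energy in electronic energy between the separate, relaxed molecules of the two sides at ωB97M-V/def2-TZVP//B3LYP-D3(BJ)/def2-SVP in the gas phase was 10.7 kcal/mol too high.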